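Which bonds, by their atom labels, have to be made and broken in `C[C:8](C)=[CH:2]N[C:7](=O)[NH2:3]>>C[C:8](C)([CH:2]1N[C:7]1=O)[NH2:3]`, and how high is the barrier of that step?

In this step, as in every member of its class, a carbon-carbon bond forms, a carbon-nitrogen bond forms, a carbon-nitrogen bond breaks and a carbon-carbon double bond becomes a single bond; the members are steps that start from one molecule, all from two public data sets and recomputed here. The class takes in which changing bonds share an atom and leaves out all else in a structure; in size the members go up to 10 non-hydrogen atoms.

C7-C2 forms, C8-N3 forms, C7-N3 breaks, and C8-C2 drops to a single bond. The reactant is an open-chain urea with an alkene on one nitrogen. C7 is the urea carbon: it bears the carbonyl oxygen, the amino nitrogen N3 with its two hydrogens, and an unlabelled nitrogen with one hydrogen. That unlabelled nitrogen links C7 to C2. C2 carries one hydrogen and is doubly bonded to C8, and C8 carries two methyl groups. At the saddle point the reacting atoms C7, C2, C8 and N3 form a ring of four atoms. The product has a new three-membered ring of C2, C7 and the unlabelled nitrogen. C7 now bears C2 where it bore N3. C8 now bears the amino group N3 beside its two methyl groups, and it has four single bonds to carbon and nitrogen.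

Gas phase, electronic energies, barriers from the minimum at the reactant end of the path; the geometries come from B3LYP-D3(BJ)/def2-SVP. This step's barrier reads 87.1 kcal/mol at B3LYP-D3(BJ)/def2-SVP and 84.6 kcal/mol at ωB97M-V/def2-TZVP, a move by -2.5 kcal/mol. The 182 steps of its class computed alike show -1.7 kcal/mol in the median for that change, eight of ten between -3.8 kcal/mol and +2.4 kcal/mol: this step lies inside that span. The class's median move, -1.7 kcal/mol, is smaller than the allowance, so it is the allowance that counts; the barrier at ωB97M-V/def2-TZVP of a next step computed alike is estimated by its barrier at B3LYP-D3(BJ)/def2-SVP with the class's median added, give or take 4.1 kcal/mol: the sum lay that near in eight of ten or more of the steps counted. This step's own barriers, 87.1 kcal/mol at B3LYP-D3(BJ)/def2-SVP and 84.6 kcal/mol at ωB97M-V/def2-TZVP, differ by 2.5 kcal/mol; the sum with the median, 85.4 kcal/mol, is 0.8 kcal/mol off, within the allowance. This step is itself among the 182 steps counted.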